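Take the drawing, `CC(=O)[N-:7][N+:8](C)=[CH2:9].COC[CH:6]=[CH2:3]>>COC[C@H:6]1[CH2:9][N:8](C)[N:7](C(C)=O)[CH2:3]1`, and ask which groups sit on or next to the reacting atoms. The step drawn here, read from left to right, is a 1,3-dipolar cycloaddition of an azomethine imine to an alkene. What does the dipole carry? Its three atoms run N7, N8, C9. N7 bears the formal negative charge and an acetyl group, attached through the carbonyl carbon. N8 bears the formal positive charge and a methyl group, and it is double-bonded to C9, a methylene end. And the alkene? C6 and C3 share the double bond. C3 is a methylene end, while C6 holds one hydrogen and the methoxymethyl group, whose ether oxygen lies one carbon away from C6. Which bonds change? C9-C6 forms, joining the methylene end of the dipole to the substituted alkene carbon. N7-C3 forms, joining the charged nitrogen to the alkene's methylene end. C9-N8 drops to a single bond, and C6-C3 drops to a single bond. What is new in the product? It has a saturated five-membered ring with N7 and N8 side by side, both now uncharged, and C6 is a stereocentre.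

Both barriers are electronic energies in the gas phase, counted from the separated molecules, on geometries from B3LYP-D3(BJ)/def2-SVP. From B3LYP-D3(BJ)/def2-SVP to B3LYP-D3(BJ)/def2-TZVP this step's barrier goes from 6.3 kcal/mol to 9.7 kcal/mol: by +3.4 kcal/mol. For that change the class's median is +4.2 kcal/mol over 97 steps computed alike; eight of ten lie between +3.5 kcal/mol and +5.0 kcal/mol; this step lies under the lower end of that span. The barrier at B3LYP-D3(BJ)/def2-SVP with the class's median added came within 0.8 kcal/mol of the barrier at B3LYP-D3(BJ)/def2-TZVP in eight of ten or more of these steps: allow for as much on a next step of the class. On this step itself the barrier at B3LYP-D3(BJ)/def2-SVP lies 3.4 kcal/mol from the one at B3LYP-D3(BJ)/def2-TZVP; the median added brings it to 10.5 kcal/mol, 0.8 kcal/mol away: within the allowance; that allowance is the span's longer side from the median: a step can lie beyond the end nearer the median and within the allowance. This step is itself among the 97 steps counted.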